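`[C-:4]#[O+:2].C=[C:6](N(C)C)[NH2:7]`

The bonds to be made and broken among the labelled atoms C4, C6 and N7 are read off the drawn reaction `[C-:4]#[O+:2].C=[C:6](N(C)C)[NH2:7]>>C=[C:6](N(C)C)[C:4](=[O:2])[NH2:7]`. This step is classed by the bonds that change in it: a carbon-carbon bond forms, a carbon-nitrogen bond forms, a carbon-nitrogen bond breaks and a carbon-oxygen triple bond becomes a double bond; the other members are steps that start from two molecules, taken from a public data set and computed anew, that share this pattern. Membership goes by the changing bonds and by which of them share an atom, not by what else the molecules bear; the largest member has 10 non-hydrogen atoms. One partner is carbon monoxide, drawn with a triple bond between C4 and O2, a formal negative charge on C4 and a formal positive charge on O2. The other partner is a substituted ethene. Its carbon C6 stands in a double bond to a methylene end and carries two nitrogen substituents: a dimethylamino group and an amino group whose nitrogen is N7. N7 bears two hydrogens and has C6 as its one carbon neighbour. C4 starts with O2 as its one bonded atom and has no bond to the ethene. In the step, C6-N7 breaks, and the new bonds C4-N7 and C4-C6 form. The carbon of carbon monoxide thereby comes to stand between the two atoms that were joined. C4-O2 drops to a double bond. The product is a primary amide: C4 now bears a carbonyl oxygen, O2, the amide nitrogen N7 and the alkene carbon C6, and both formal charges are gone. Electronic energies in the gas phase, barriers from the separated molecules; both levels on geometries from B3LYP-D3(BJ)/def2-SVP. At B3LYP-D3(BJ)/def2-SVP this step's barrier is 75.4 kcal/mol, at ωB97M-V/def2-TZVP 84.1 kcal/mol: a move by +8.7 kcal/mol. Of its class 68 steps are computed alike: for them that move has a median of +8.7 kcal/mol, and eight of ten lie between +6.4 kcal/mol and +11.5 kcal/mol: this step lies inside that span. The rule to carry over to a next step of this class computed alike: barrier at B3LYP-D3(BJ)/def2-SVP plus the class's median gives the barrier at ωB97M-V/def2-TZVP, within 2.8 kcal/mol for eight of ten or more of the steps counted. For this step the sum of 75.4 kcal/mol and the median is 84.1 kcal/mol; the barrier at ωB97M-V/def2-TZVP is 84.1 kcal/mol, 0.0 kcal/mol away, within the allowance; without the median the distance is 8.7 kcal/mol. This step belongs to the 68 steps counted.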